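`O=[N+]([O-])c1ccc([C:4]2=[CH:8][C@@H:6]3O[C@H:5]2[CH:3]=[CH:9]3)cc1`

The bonds to be broken are C6-C8 and C5-C4, and no new sigma bond is drawn between any two atoms of the reaction: `O=[N+]([O-])c1ccc([C:4]2=[CH:8][C@@H:6]3O[C@H:5]2[CH:3]=[CH:9]3)cc1>>O=[N+]([O-])c1ccc([C:4]#[CH:8])cc1.o1[cH:6][cH:9][cH:3][cH:5]1`. As drawn, from left to right, this step is a retro-Diels-Alder loss of an alkyne from a 7-oxanorbornadiene to a furan. The reactant `O=[N+]([O-])c1ccc([C:4]2=[CH:8][C@H:6]3[CH:9]=[CH:3][C@@H:5]2O3)cc1` is a bicycle built from six carbon atoms and one oxygen atom. Its two bridgehead carbons, C5 and C6, each carry one hydrogen and are linked by three bridges: the oxygen atom alone, the two-carbon bridge C3-C9 and the two-carbon bridge C4-C8. Both carbon bridges are drawn as double bonds, with C3 bonded to C5 and C9 to C6 in the one, and C4 bonded to C5 and C8 to C6 in the other. The carbons C3, C5, C4, C8, C6 and C9 make up a six-membered ring, and the oxygen spans it between C5 and C6, closing two five-membered rings. The two carbon bridges differ in what they carry. C3, C9 and C8 each bear one hydrogen, whereas C4 bears a para-nitrophenyl group, a benzene ring with its nitro group opposite the point of attachment. C6-C8 and C5-C4 tie this substituted bridge to the bridgeheads, and both break in this step. In the same step, C4-C8 rises to a triple bond, C6-C9 and C3-C5 each rise to a double bond, and C9-C3 drops to a single bond. The new alkyne has C4 bearing the para-nitrophenyl group and C8 bearing its hydrogen, while the oxygen keeps C5 and C6 as its neighbours in the new furan ring. Barriers from the reactant at its lowest located minimum, in electronic energy, in the gas phase, on geometries optimised at B3LYP-D3(BJ)/def2-SVP. This step's barrier reads 33.1 kcal/mol at B3LYP/def2-SVP and 33.7 kcal/mol at B3LYP-D3(BJ)/def2-SVP, a move by +0.6 kcal/mol. Among the 193 steps of its class computed alike the median move is 0.0 kcal/mol; between -0.5 kcal/mol and +0.7 kcal/mol lie eight of ten: this step lies inside that span. A small median move, 0.0 kcal/mol: what counts on a next step of this class computed alike is the allowance, 0.7 kcal/mol around the barrier at B3LYP/def2-SVP with the median added: it held in eight of ten or more of these steps. On this step itself 33.1 kcal/mol with the median added gives 33.1 kcal/mol, 0.6 kcal/mol from the 33.7 kcal/mol at B3LYP-D3(BJ)/def2-SVP: within that allowance; taken as it is, the barrier at B3LYP/def2-SVP misses that at B3LYP-D3(BJ)/def2-SVP by 0.6 kcal/mol; this step is itself among the 193 steps counted. B3LYP-D3(BJ)/def2-SVP puts this step's barrier too low: on the same geometries ωB97M-V/def2-TZVP gives 42.0 kcal/mol.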